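`O=[N+]([O-])c1cccc([C:9](=[O:5])[CH2:8][B:1]2OCCCO2)c1`

Start with the left-hand structure. A ketone carbon, C9, carries a benzene ring, and that ring has a nitro group meta to the ketone. On its other side C9 carries a methylene carbon, C8. The methylene carries the boron, B1. The boron group is a six-membered ring of boron, two oxygens and three carbons. Along the chain, C8 and C9 stand between B1 and the carbonyl oxygen O5.

The step as drawn is `O=[N+]([O-])c1cccc([C:9](=[O:5])[CH2:8][B:1]2OCCCO2)c1>>O=[N+]([O-])c1cccc([C:9]([O:5][B:1]2OCCCO2)=[CH2:8])c1`. As drawn, from left to right, this step is a 1,3-shift of boron from carbon to oxygen in an alpha-boryl ketone. B1-O5 forms and B1-C8 breaks. C8-C9 rises to a double bond and C9-O5 drops to a single bond. The benzene ring, the nitro group and the boron ring are drawn alike on both sides.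

None of this says how hard the shift is. How high is the saddle point between these two structures? And how far does that figure depend on the level used? The saddle point and the minima on both sides were optimised at B3LYP-D3(BJ)/def2-SVP, and every other level here is a single point on those geometries.

The setting, unless another is named: electronic energy, B3LYP-D3(BJ)/def2-SVP, the gas phase, with a barrier measured from the reactant at its lowest located minimum. For the level of the geometries, the calculation arrives at a barrier of 29.1 kcal/mol above the reactant at its lowest located minimum, in electronic energy at B3LYP-D3(BJ)/def2-SVP in the gas phase. The same functional and basis set minus the dispersion term give a barrier of 27.7 kcal/mol above the reactant at its lowest located minimum, in electronic energy at B3LYP/def2-SVP//B3LYP-D3(BJ)/def2-SVP in the gas phase. A change of basis set brings a barrier of 29.7 kcal/mol above the reactant at its lowest located minimum, in electronic energy at B3LYP-D3(BJ)/6-31G(d)//B3LYP-D3(BJ)/def2-SVP in the gas phase. Keeping the original basis set and changing the functional, one single point yields a barrier of 26.4 kcal/mol above the reactant at its lowest located minimum, in electronic energy at PBE0-D3(BJ)/def2-SVP//B3LYP-D3(BJ)/def2-SVP in the gas phase. A further one on that basis set comes out with a barrier of 28.6 kcal/mol above the reactant at its lowest located minimum, in electronic energy at ωB97X-D/def2-SVP//B3LYP-D3(BJ)/def2-SVP in the gas phase. The remaining level, with a basis set of its own, stands at a barrier of 27.2 kcal/mol above the reactant at its lowest located minimum, in electronic energy at M06-2X/def2-TZVP//B3LYP-D3(BJ)/def2-SVP in the gas phase.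

What about the product side? The level of the geometries has a reaction energy of -9.9 kcal/mol between the reactant and the product, each at its lowest located minimum, in electronic energy at B3LYP-D3(BJ)/def2-SVP in the gas phase. Next in the same order comes a reaction energy of -10.0 kcal/mol between the reactant and the product, each at its lowest located minimum, in electronic energy at B3LYP/def2-SVP//B3LYP-D3(BJ)/def2-SVP in the gas phase. The change of basis set brings a reaction energy of -8.9 kcal/mol between the reactant and the product, each at its lowest located minimum, in electronic energy at B3LYP-D3(BJ)/6-31G(d)//B3LYP-D3(BJ)/def2-SVP in the gas phase. The two further functionals on the original basis set yield a reaction energy of -8.2 kcal/mol between the reactant and the product, each at its lowest located minimum, in electronic energy at PBE0-D3(BJ)/def2-SVP//B3LYP-D3(BJ)/def2-SVP in the gas phase, and a reaction energy of -7.7 kcal/mol between the reactant and the product, each at its lowest located minimum, in electronic energy at ωB97X-D/def2-SVP//B3LYP-D3(BJ)/def2-SVP in the gas phase. The last level stands at a reaction energy of -12.8 kcal/mol between the reactant and the product, each at its lowest located minimum, in electronic energy at M06-2X/def2-TZVP//B3LYP-D3(BJ)/def2-SVP in the gas phase.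

Back to the barrier, now with each level set against the level of the geometries, in the same order. At B3LYP-D3(BJ)/def2-SVP, in electronic energy, the D3(BJ) dispersion term raises the barrier, counted from the reactant at its lowest located minimum, by 1.4 kcal/mol. For the change of basis set, going from B3LYP-D3(BJ)/def2-SVP to B3LYP-D3(BJ)/6-31G(d)//B3LYP-D3(BJ)/def2-SVP, in electronic energy in the gas phase, moves the barrier, counted from the reactant at its lowest located minimum, by 0.6 kcal/mol: the two values count as about the same. Turning to the other functionals, going from B3LYP-D3(BJ)/def2-SVP to PBE0-D3(BJ)/def2-SVP//B3LYP-D3(BJ)/def2-SVP, in electronic energy in the gas phase, lowers the barrier, counted from the reactant at its lowest located minimum, by 2.7 kcal/mol. On the same basis set, going from B3LYP-D3(BJ)/def2-SVP to ωB97X-D/def2-SVP//B3LYP-D3(BJ)/def2-SVP, in electronic energy in the gas phase, moves the barrier, counted from the reactant at its lowest located minimum, by 0.5 kcal/mol: the two values count as about the same. The last level remains, and going from B3LYP-D3(BJ)/def2-SVP to M06-2X/def2-TZVP//B3LYP-D3(BJ)/def2-SVP, in electronic energy in the gas phase, lowers the barrier, counted from the reactant at its lowest located minimum, by 1.9 kcal/mol.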